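`[CH2:6]=[S+:2][O-:1].C[C:5](C)=[CH:7]C(=O)C(F)(F)F>>C[C:5]1(C)[CH2:6][S:2][O:1][C@H:7]1C(=O)C(F)(F)F`

`[CH2:6]=[S+:2][O-:1].C[C:5](C)=[CH:7]C=O>>C[C:5]1(C)[CH2:6][S:2][O:1][C@@H:7]1C=O`

The two reactions drawn here belong to one class: read from left to right, each is a 1,3-dipolar cycloaddition of a sulfine (a thiocarbonyl oxide) to an alkene.

Both reactions use the same sulfine, with the methylene carbon C6 and the oxygen O1 each bonded to the sulfur S2, and both alkenes carry two methyl groups on C5 and one hydrogen on C7. The ends of the dipole, C6 and O1, add across C5 and C7. Two bonds form: C6-C5 and O1-C7. C6-S2 drops to a single bond, and so does C5-C7. The new bonds close a five-membered ring of C5, C6, S2, O1 and C7. The one group that is changed sits directly on C7, an atom that gains a bond. In the trifluoroacetyl member it is a carbonyl carrying a trifluoromethyl group, which makes the alkene an unsaturated ketone. In the formyl member it is a carbonyl carrying a hydrogen, which makes the alkene an unsaturated aldehyde. Each product has the two methyl groups on C5, a methylene at C6 between C5 and S2, and O1 between S2 and C7. The trifluoroacetyl member's product has a trifluoroacetyl group on C7, and the formyl member's product has a formyl group there.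

The zero of both barriers is the separated molecules; gaps of 1.0 kcal/mol or less are left uncalled; no structure is optimised anew for either level: the geometries are those of B3LYP-D3(BJ)/def2-SVP; the barriers are given in electronic energy, in the gas phase. The barriers at M06-2X/def2-TZVP are 21.2 kcal/mol for the trifluoroacetyl member and 20.1 kcal/mol for the formyl member; the gap is 1.1 kcal/mol, and the lower barrier is the formyl member's. The trifluoroacetyl member comes to a barrier of 21.8 kcal/mol at ωB97M-V/def2-TZVP, the formyl member to one of 21.2 kcal/mol, a gap of 0.6 kcal/mol: too close to call. Set against M06-2X/def2-TZVP, ωB97M-V/def2-TZVP moves the trifluoroacetyl member's barrier by +0.6 kcal/mol and the formyl member's by +1.1 kcal/mol; the gap, the formyl member's barrier less the trifluoroacetyl member's, goes from -1.1 kcal/mol to -0.6 kcal/mol: a move of 0.5 kcal/mol. Across 481 counted pairs of 378 reactions in this class, the sizes of the moves have these medians: 0.3 kcal/mol for a barrier, 0.2 kcal/mol for a gap; for eight of ten gaps the move is 0.4 kcal/mol or less; of the 337 pairs whose gap is called at M06-2X/def2-TZVP, the order at ωB97M-V/def2-TZVP is the same in 320, the reverse in none and too close to call in 17; the count takes in this pair too. Should a further pair of this class come up, the gap at M06-2X/def2-TZVP stands for the gap at ωB97M-V/def2-TZVP, give or take 0.4 kcal/mol in eight cases of ten; a barrier by itself moves by 0.3 kcal/mol in the median, more than a gap (0.2 kcal/mol) but less than twice as far; these numbers are on the change of level alone, not on how true either level is. This pair's gap moves by 0.5 kcal/mol, beyond the allowance of 0.4 kcal/mol; the order of the two is called at M06-2X/def2-TZVP and too close to call at ωB97M-V/def2-TZVP.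

How often such an estimate holds was counted on some computed cases of the class; for further cases it may hold less often.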